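Which bonds change in the step `c1ccc([C@H:1]2[CH:6]=[CH:2][CH2:7]2)nc1>>c1ccc(/[CH:1]=[CH:6]\[CH:2]=[CH2:7])nc1`, and what barrier belongs to it?

On C1 of `c1ccc([C@H:1]2[CH:6]=[CH:2][CH2:7]2)nc1` sit one hydrogen and a pyridine ring, joined through the ring carbon next to the ring nitrogen. The pyridine ring carries no further group, and none of its bonds is among those that change. The other ring of the reactant has four carbons. C1 is bonded within that ring to C6 and to the methylene carbon C7. C6 and C2 are joined by the ring's double bond, and each bears one hydrogen. C2 closes the ring through its single bond to C7. C1 is the one stereocentre of the reactant. As drawn, from left to right, this step is an electrocyclic ring opening of a cyclobutene.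

The bond that breaks is C1-C7, the single bond between the carbon bearing the pyridine ring and the methylene carbon. With that bond gone, the ring of four carbons is lost, and C1 is a stereocentre no longer. C1-C6 rises to a double bond. C2-C7 rises to a double bond. C6-C2 drops to a single bond. As drawn, no bond forms between atoms that were unbonded in the reactant. The product `c1ccc(/[CH:1]=[CH:6]\[CH:2]=[CH2:7])nc1` is an open-chain diene, with the pyridine ring on C1 and a methylene end at C7. Its C1-C6 double bond is drawn cis, with the pyridine ring and C2 on the same side.

Geometries from B3LYP-D3(BJ)/def2-SVP; on them electronic energies in the gas phase, barriers from the reactant at its lowest located minimum. From B3LYP-D3(BJ)/def2-SVP to ωB97M-V/def2-TZVP this step's barrier goes from 34.3 kcal/mol to 38.2 kcal/mol: by +3.9 kcal/mol. Over 208 steps of the class, computed alike, that change has a median of +3.4 kcal/mol; its middle eight tenths run from +1.7 kcal/mol to +4.7 kcal/mol: this step lies inside that span. Add the class's median to a barrier at B3LYP-D3(BJ)/def2-SVP: in eight of ten or more of these steps the sum lay within 1.7 kcal/mol of the barrier at ωB97M-V/def2-TZVP; on a next step of the class allow for as much. For this step the sum is 37.7 kcal/mol and the barrier at ωB97M-V/def2-TZVP 38.2 kcal/mol: 0.5 kcal/mol apart, within the allowance.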